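Bonds to make and break in `CO[C:3](=[CH2:2])[N-:7][N+:5]#[C:1]c1ccc(C#N)cc1>>CO[C:3]1=[N:7][N:5]=[C:1](c2ccc(C#N)cc2)[CH2:2]1`: C1-C2 has to form, and as drawn no bond breaks outright. As drawn, from left to right, this step is a 1,5-electrocyclisation of an N-vinyl nitrile imine. Everything else is a reshuffling of bonds along the chain. As drawn, C3-C2 drops to a single bond, N7-C3 rises to a double bond, and C1-N5 goes from triple to double. N7-N5 is drawn single on both sides.

Now, what sits where. C1 carries a benzene ring with a cyano group opposite the point of attachment, C3 carries the methoxy group, and C2 is a plain methylene end with two hydrogens. The product as drawn holds a five-membered ring with two nitrogens in it.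

Open questions for later me: how long is the new bond at the saddle point? How far have the other bonds of the chain moved by then? Does charge pass between the two carbons that join? How high is the climb, and where does the step end?

Distance comes first. The saddle point shows C1-C2 measuring 2.50 Å at the transition state, against C1-C2 measuring 1.51 Å at the product end of the path.

Next, the bond orders. The charges are IAO charges and the bond orders are of Wiberg's kind, in the IAO basis, at B3LYP-D3(BJ)/def2-SVP. On that footing, the new bond has a bond order of 0.28 for C1-C2 at the transition state, and C1-C2 has made 24% of its change in bond order. The carbon side of the chain shows a bond order of 1.50 for C3-C2 and a bond order of 1.23 for N7-C3. The nitrogen side of the chain shows a bond order of 2.01 for C1-N5 and a bond order of 1.37 for N7-N5.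

What about the charge on the two joining carbons? The optimised structures have C1 with a charge of 0.06 e at the reactant end of the path and C1 with a charge of 0.05 e at the transition state. The methylene end comes with C2 with a charge of -0.43 e at the reactant end of the path and C2 with a charge of -0.42 e at the transition state.

Where does that put the saddle point between the two ends? The saddle point is early, and the path has a single stage.

Now the energies. The setting, unless another is named: electronic energy, ωB97X-D/def2-TZVP//B3LYP-D3(BJ)/def2-SVP, the gas phase, with a barrier measured from the minimum at the reactant end of the path. The calculation gives a 12.9 kcal/mol barrier at ωB97X-D/def2-TZVP//B3LYP-D3(BJ)/def2-SVP in the gas phase, in electronic energy, above the minimum at the reactant end of the path. For the end of the step, with the ring closed, the computed value is a reaction energy of -55.1 kcal/mol at ωB97X-D/def2-TZVP//B3LYP-D3(BJ)/def2-SVP in the gas phase, in electronic energy, between the minima at the two ends of the path.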